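Which bonds have to be made and which broken can be read from the labelled reaction `O=c1o[cH:5][cH:6][cH:9][cH:4]1.CCS[CH:2]=[CH2:8]>>CCS[C@@H:2]1[C@H:4]2C(=O)O[C@H:5]([CH:6]=[CH:9]2)[CH2:8]1`. The step drawn here, read from left to right, is a Diels-Alder reaction of a 2-pyrone with an alkene.

Two bonds form, C4-C2 and C5-C8, and as drawn none breaks: every pair of atoms bonded at the start stays bonded at the end, and the changes among them are changes of bond multiplicity. The pyrone `O=c1o[cH:5][cH:6][cH:9][cH:4]1` is a six-membered ring of five carbon atoms and one oxygen atom. Going round the ring from the oxygen atom, the sequence runs C5, C6, C9, C4 and then the unlabelled carbonyl carbon, which closes the ring back to the oxygen atom and carries the exocyclic carbonyl oxygen. Each of the four labelled carbon atoms bears one hydrogen. C5 therefore stands directly on the ring oxygen, and C4 stands directly on the carbonyl carbon. The alkene `CCS[CH:2]=[CH2:8]` has two labelled carbon atoms. C2 bears one hydrogen and the sulfur atom of an ethylsulfanyl group, and C8 is an unsubstituted methylene end.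

The labels pair these ends in one way. C4 forms its new bond to C2, the carbon that bears sulfur, and C5 forms its new bond to C8, the methylene end. In the alkene, C2-C8 drops to a single bond. In the pyrone, C4-C9 drops to a single bond, C6-C5 drops to a single bond, and C9-C6 rises to a double bond.

The product `CCS[C@@H:2]1[C@H:4]2C(=O)O[C@H:5]([CH:6]=[CH:9]2)[CH2:8]1` is a bicyclic lactone with C4 and C5 as its bridgeheads. Three bridges join these two atoms: C9 and C6, now linked by the double bond; C2 and C8, now linked by a single bond; and the carbonyl carbon with the ring oxygen, which keep the ester link of the pyrone. Any two of the bridges close a six-membered ring with the bridgeheads, so the skeleton holds three such rings. The ethylsulfanyl group stays on C2, next to the bridgehead C4, which carries the carbonyl carbon, while the bridgehead C5 carries the ring oxygen. The product as drawn has a defined configuration at C2, C4 and C5.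

Energies are electronic, at B3LYP-D3(BJ)/def2-SVP in the gas phase, counted from the complex of the two partners; how far a bond has come means the share made of its change in Wiberg bond order between the path's two ends. The step has a barrier of 20.4 kcal/mol and a reaction energy of -18.3 kcal/mol. At the saddle point C4-C2 measures 2.73 Å (bond order 0.20) and C5-C8 measures 1.90 Å (bond order 0.55). The 181 steps of its class, computed alike, have a median of 40% for how far the two forming bonds have come at the saddle point, and eight of ten lie between 37% and 43%; here it is 39% on the mean: this step lies inside that span. Halved at the median of their reaction energies, -14.4 kcal/mol, these steps show a median of 40% at the saddle points of the more downhill half and of 41% in the other half: within a point of each other: in this class the two halves do not part; this step is of the more downhill half. Three classes, computed alike and ordered by their median reaction energies, each with that median and, behind it, the median of how far the bonds have come at its saddle points: a [2+2] cycloaddition of a ketene with an alkyne to a cyclobutenone, 54 steps: -40.7 kcal/mol, 36%; this step's class, 181 steps: -14.4 kcal/mol, 40%; a [2,3] rearrangement of an allyl sulfinate to an allyl sulfone, 38 steps: +3.2 kcal/mol, 46%. Eight of ten or more of the steps of this step's class keep within 3 points of its median; allow for as much on a next step of the class. At the more reliable ωB97M-V/def2-TZVP the median reaction energy for this step's class would be about -21 kcal/mol in place of -14.4 kcal/mol. At ωB97M-V/def2-TZVP the median reaction energy for the [2,3] rearrangement of an allyl sulfinate to an allyl sulfone would be about -11 kcal/mol in place of +3.2 kcal/mol, so over half of the steps counted for it are downhill, not uphill.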